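In `N#CC[N:8]=[N+:1]=[N-:7].CN(C)C(=O)[C:5]#[CH:2]>>CN(C)C(=O)[c:5]1[n:7][n:1][n:8](CC#N)[cH:2]1` the bonds that have to be made are N8-C2 and N7-C5, and no pair of atoms loses its bond altogether. Both new bonds run between the two reactants, from the azide to the alkyne, and they form in the same step. The other changes are changes of bond order. C2-C5 is the triple bond of the alkyne as drawn and a bond of the ring in the product; N1-N7 and N1-N8 are each drawn as a double bond in the azide and as a ring bond in the product. The azide is a chain of three nitrogens in a row: N8 carries the cyanomethyl group, N1 stands in the middle with a formal positive charge, and N7 is the open end with a formal negative charge. The alkyne has two different ends: C2 carries hydrogen, and C5 carries the carbonyl carbon of the dimethylamide group. The drawing fixes which end meets which: the nitrogen with the cyanomethyl group bonds to the carbon with the hydrogen, and the open end of the azide bonds to the carbon with the amide. The two ends of the nitrogen chain thus close onto the two carbons, so a five-membered ring results, made of three nitrogens and two carbons: a triazole. In that ring C2 stands between N8 and C5, and N7 stands between C5 and N1. The product bears no formal charges. The cyano group, the methylene group and the dimethylamide group appear in no bond change, and the hydrogen on C2 stays where it is. Energies are electronic, at B3LYP-D3(BJ)/def2-SVP; the barrier is counted from the complex of the two partners; each number in a solvent rests on single points at the gas-phase geometries and is set against the gas phase; 0.5 kcal/mol or less counts as about the same. The calculation gives a barrier of 17.3 kcal/mol in the gas phase. In the conductor-like model acetonitrile raises the barrier by 0.5 kcal/mol and toluene raises it by 0.3 kcal/mol: both count as about the same as in the gas phase. In SMD acetonitrile raises the barrier by 0.3 kcal/mol and toluene leaves it unchanged to the tenth of a kcal/mol: both count as about the same as in the gas phase. For each solvent the two continuum models, the conductor-like one and SMD, give barriers within 0.5 kcal/mol of each other. The charges are IAO charges. The labelled atoms are N8, N1 and N7 of the azide and C5 and C2 of the alkyne, and at them N8-C2 and N7-C5 form, and N1-N7, N1-N8 and C2-C5 are reduced in bond order. Signs aside, the labelled atoms bear 0.24 e less charge at the transition state than at the reactant end of the path. Of every 100 steps computed alike whose labelled atoms bear over 0.10 e less charge, signs aside, at the transition state, acetonitrile in the conductor-like model lowers the barrier in 31, leaves it about the same in 36 and raises it in 33: this step is one of the 36 with about the same barrier; in SMD acetonitrile leaves this step's barrier about the same.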